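In `C[C:7]1=[C:4](c2ccoc2)[CH2:11][CH:1]=[CH:8][CH2:3]1>>C[c:7]1[c:4](-c2ccoc2)[cH:11][cH:1][cH:8][cH:3]1.[H][H]`, H11-C11 breaks and C3-H3 breaks. H11-H3 forms. The step drawn here, read from left to right, is a loss of dihydrogen from a cyclohexa-1,4-diene to an arene. As someone who makes molecules, I start by reading the ring. It has six members, and H11 sits on C11 while H3 sits on C3. C11 and C3 stand opposite each other, with the double bond C8-C1 on one side and the double bond C4-C7 on the other. The furan ring hangs on C4 and the methyl group on C7, and the drawing leaves both of those groups untouched. In the drawn product, C11-C4, C11-C1, C7-C3 and C3-C8 gain double-bond character as the ring becomes an arene ring. Two questions matter to me here. How high is the saddle point for this step? And how far does that number differ from one level to the next, with the reaction energy beside it?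

The saddle point and the minima on both sides were optimised at B3LYP-D3(BJ)/def2-SVP, and every other level here is a single point on those geometries. The setting, unless another is named: electronic energy, B3LYP-D3(BJ)/def2-SVP, the gas phase, with a barrier measured from the reactant at its lowest located minimum. The geometry's own level gives a barrier that comes to 45.4 kcal/mol in electronic energy above the reactant at its lowest located minimum at B3LYP-D3(BJ)/def2-SVP in the gas phase. For the overall change it has a -1.3 kcal/mol reaction energy in electronic energy between the separate, relaxed molecules of the two sides at B3LYP-D3(BJ)/def2-SVP in the gas phase.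

Now the single points, starting with the name closest to the geometry's own. This one carries a barrier that comes to 47.6 kcal/mol in electronic energy above the reactant at its lowest located minimum at B3LYP/def2-SVP//B3LYP-D3(BJ)/def2-SVP in the gas phase. Its overall change comes out as a -2.6 kcal/mol reaction energy in electronic energy between the separate, relaxed molecules of the two sides at B3LYP/def2-SVP//B3LYP-D3(BJ)/def2-SVP in the gas phase. In electronic energy in the gas phase, the change from B3LYP-D3(BJ)/def2-SVP to B3LYP/def2-SVP//B3LYP-D3(BJ)/def2-SVP raises the barrier, counted from the reactant at its lowest located minimum, by 2.2 kcal/mol.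

Next I change the basis set and keep the rest of the name. That brings a barrier that comes to 45.8 kcal/mol in electronic energy above the reactant at its lowest located minimum at B3LYP-D3(BJ)/def2-TZVP//B3LYP-D3(BJ)/def2-SVP in the gas phase. The overall change here is a -3.1 kcal/mol reaction energy in electronic energy between the separate, relaxed molecules of the two sides at B3LYP-D3(BJ)/def2-TZVP//B3LYP-D3(BJ)/def2-SVP in the gas phase. In electronic energy in the gas phase, the change from B3LYP-D3(BJ)/def2-SVP to B3LYP-D3(BJ)/def2-TZVP//B3LYP-D3(BJ)/def2-SVP moves the barrier, counted from the reactant at its lowest located minimum, by 0.4 kcal/mol: the two values count as about the same.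

Back on the basis set of the geometry, a different functional gives a barrier that comes to 45.5 kcal/mol in electronic energy above the reactant at its lowest located minimum at PBE0-D3(BJ)/def2-SVP//B3LYP-D3(BJ)/def2-SVP in the gas phase. Its overall change stands at a 3.5 kcal/mol reaction energy in electronic energy between the separate, relaxed molecules of the two sides at PBE0-D3(BJ)/def2-SVP//B3LYP-D3(BJ)/def2-SVP in the gas phase. In electronic energy in the gas phase, the change from B3LYP-D3(BJ)/def2-SVP to PBE0-D3(BJ)/def2-SVP//B3LYP-D3(BJ)/def2-SVP moves the barrier, counted from the reactant at its lowest located minimum, by 0.1 kcal/mol: the two values count as about the same.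

Two levels remain, and they share one functional on two different basis sets. The first of the pair has a barrier that comes to 51.3 kcal/mol in electronic energy above the reactant at its lowest located minimum at M06-2X/6-31G(d)//B3LYP-D3(BJ)/def2-SVP in the gas phase. Its overall change reads as a 1.8 kcal/mol reaction energy in electronic energy between the separate, relaxed molecules of the two sides at M06-2X/6-31G(d)//B3LYP-D3(BJ)/def2-SVP in the gas phase. In electronic energy in the gas phase, the change from B3LYP-D3(BJ)/def2-SVP to M06-2X/6-31G(d)//B3LYP-D3(BJ)/def2-SVP raises the barrier, counted from the reactant at its lowest located minimum, by 5.9 kcal/mol. The second of the pair has a barrier that comes to 50.0 kcal/mol in electronic energy above the reactant at its lowest located minimum at M06-2X/6-311+G(d,p)//B3LYP-D3(BJ)/def2-SVP in the gas phase. For the overall change it gives a 0.8 kcal/mol reaction energy in electronic energy between the separate, relaxed molecules of the two sides at M06-2X/6-311+G(d,p)//B3LYP-D3(BJ)/def2-SVP in the gas phase. In electronic energy in the gas phase, the change from B3LYP-D3(BJ)/def2-SVP to M06-2X/6-311+G(d,p)//B3LYP-D3(BJ)/def2-SVP raises the barrier, counted from the reactant at its lowest located minimum, by 4.6 kcal/mol.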